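Before trusting any number, look at what is drawn: `C/[N:2]=[C:4](\c1ccc(C2CCC2)cc1)[N:9]=[N+:1]=[N-:6]>>C[n:2]1[c:4](-c2ccc(C3CCC3)cc2)[n:9][n:1][n:6]1`. N2 carries a methyl group, and C4 carries an aryl ring with a cyclobutyl group in the para position. C4 also bears N9, which links through N1 to the end nitrogen N6. The N2-N6 bond must form, and it closes a five-membered ring of N2, C4, N9, N1 and N6, with the methyl and the aryl ring staying where they were.

As drawn, from left to right, this step is an azide-tetrazole ring closure.

What would such a closure cost? The forecaster reasoned that the azide chain would have to bend for N6 to reach N2. It reasoned that lost conjugation at the aryl ring would add to that bill. The forecaster argued that the closure itself would carry a cost of its own. And what should the step pay back? The forecaster reasoned that delocalized ring bonds would replace the cumulated azide bonds, so the step should release energy on balance.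

How high is the saddle point, and in which energy? The level is ωB97M-V/def2-TZVP//B3LYP-D3(BJ)/def2-SVP in the gas phase and the energies are given in electronic energy, unless something else is named; a barrier is counted from the reactant at its lowest located minimum. The calculation finds a barrier in electronic energy above the reactant at its lowest located minimum at ωB97M-V/def2-TZVP//B3LYP-D3(BJ)/def2-SVP in the gas phase that comes to 13.8 kcal/mol. On the height of the climb, the blind forecast of 17.0 kcal/mol for the barrier in electronic energy above the reactant at its lowest located minimum at ωB97M-V/def2-TZVP//B3LYP-D3(BJ)/def2-SVP in the gas phase was 3.2 kcal/mol too high.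

Is bare electronic energy the right thing to quote? With the vibrations' ground level included, the step has a barrier in electronic energy with zero-point energy above the reactant at its lowest located minimum at ωB97M-V/def2-TZVP//B3LYP-D3(BJ)/def2-SVP in the gas phase that comes to 13.4 kcal/mol. Enthalpy comes next, with a barrier in enthalpy above the reactant at its lowest located minimum at ωB97M-V/def2-TZVP//B3LYP-D3(BJ)/def2-SVP in the gas phase that comes to 12.9 kcal/mol. The harmonic treatment then brings a barrier in free energy (harmonic, 1 atm) above the reactant at its lowest located minimum at ωB97M-V/def2-TZVP//B3LYP-D3(BJ)/def2-SVP in the gas phase that comes to 14.0 kcal/mol.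

The treatment of low modes after Grimme gives each vibration an entropy between that of a harmonic oscillator and that of a free rotor, closer to the rotor the softer the vibration, while zero-point energy and enthalpy stay harmonic. Applied here, it yields a barrier in free energy (low modes after Grimme, 1 atm) above the reactant at its lowest located minimum at ωB97M-V/def2-TZVP//B3LYP-D3(BJ)/def2-SVP in the gas phase that comes to 13.9 kcal/mol.

Does the answer depend on the method? Keeping the structures of the saddle point and of the minima on both sides as B3LYP-D3(BJ)/def2-SVP gave them, the barrier in electronic energy above the reactant at its lowest located minimum in the gas phase is 13.0 kcal/mol at B3LYP-D3(BJ)/def2-SVP, 11.5 kcal/mol at B3LYP-D3(BJ)/6-31G(d), 15.6 kcal/mol at M06-2X/6-311+G(d,p), 14.1 kcal/mol at ωB97X-D/6-311+G(d,p) and 13.8 kcal/mol at ωB97M-V/def2-TZVP.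

What does a surrounding continuum do? In the calculation, going from the gas phase to the SMD (solvation model based on density) continuum model of acetonitrile at B3LYP-D3(BJ)/def2-SVP, in electronic energy, lowers the barrier, counted from the reactant at its lowest located minimum, by 1.3 kcal/mol.

Where does the closure lead? The path's two ends show a reaction energy in electronic energy between the minima at the two ends of the path at ωB97M-V/def2-TZVP//B3LYP-D3(BJ)/def2-SVP in the gas phase that comes to -23.6 kcal/mol. The blind forecast of -17.0 kcal/mol for the reaction energy in electronic energy between the separate, relaxed molecules of the two sides at ωB97M-V/def2-TZVP//B3LYP-D3(BJ)/def2-SVP in the gas phase was 6.6 kcal/mol too high.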